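What the forecaster could see was the drawing, the bonds that change, the level and the medium; what it could not see was any number of the calculation. The drawing is `C[S:5][O:9][C@H:4](CC#N)[C:6]#[CH:8]>>C[S@:5]([CH:8]=[C:6]=[CH:4]CC#N)=[O:9]`. In the reactant a methyl group stands on S5, S5 is joined to O9, and O9 is joined to C4. C4 carries one hydrogen, a methylene with a cyano group, and C6, and C6 is tied by a triple bond to the terminal carbon C8. S5 and C8 are not joined in the reactant: the path between them runs across O9, C4 and C6. In the product S5 bears the methyl group, a doubly bonded O9 and C8, while C8, C6 and C4 form a chain of two cumulated double bonds. The drawn stereocentre sits at C4 in the reactant and at S5 in the product.

The step drawn here, read from left to right, is a [2,3]-sigmatropic rearrangement of a propargylic sulfenate to an allenyl sulfoxide.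

C8-S5 forms and C4-O9 breaks. C6-C4 rises to a double bond and O9-S5 rises to a double bond, while the triple bond C8-C6 becomes a double bond. Neither the methyl group nor the methylene with its cyano group holds a bond that the drawing changes. The new bond C8-S5 closes a ring of five atoms through S5, O9, C4, C6 and C8 at the transition state.

The forecaster reasoned that the strong sulfur-oxygen linkage of a sulfoxide should make the product much more stable than the sulfenate. It also judged the new carbon-sulfur bond to be a real covalent gain, so the step should release a good deal of energy. The forecaster concluded that the transition state should therefore be early. The breaking carbon-oxygen bond would then be only modestly stretched, and the forming carbon-sulfur bond would still be long. The forecaster thought of sulfur as large and polarizable, so bonding to C8 should begin at considerable distance. For the barrier, the forecaster assumed that rearrangements of this kind proceed readily near room temperature, and it inferred a barrier to match.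

The height of the path comes first. Energies are given in electronic energy at PBE0-D3(BJ)/def2-SVP//B3LYP-D3(BJ)/def2-SVP in the gas phase and a barrier is counted from the reactant at its lowest located minimum, unless something else is named. Between the two ends of the step the calculation places a reaction energy of 5.1 kcal/mol in electronic energy between the reactant and the product, each at its lowest located minimum at PBE0-D3(BJ)/def2-SVP//B3LYP-D3(BJ)/def2-SVP in the gas phase. The saddle point that separates them presents a barrier of 22.0 kcal/mol in electronic energy above the reactant at its lowest located minimum at PBE0-D3(BJ)/def2-SVP//B3LYP-D3(BJ)/def2-SVP in the gas phase. The blind forecast of 21.0 kcal/mol for the barrier in electronic energy above the reactant at its lowest located minimum at PBE0-D3(BJ)/def2-SVP//B3LYP-D3(BJ)/def2-SVP in the gas phase lies 1.0 kcal/mol under the calculated value and counts as a hit.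

Geometry is the next question, beginning with the bond that breaks. The reactant has C4-O9 measuring 1.43 Å at the reactant end of the path, and the optimised saddle point has C4-O9 measuring 1.89 Å at the transition state. The forecast of 1.98 Å for C4-O9 is 0.09 Å longer than the calculated value and counts as a hit. The bond that forms is read from the other end of the path. The product holds C8-S5 measuring 1.85 Å at the product end of the path, and the saddle point shows C8-S5 measuring 2.36 Å at the transition state. The forecast of 2.45 Å for C8-S5 is 0.09 Å longer than the calculated value and counts as a hit.

Lengths alone leave open how much bonding is present at this geometry. The bond orders are of Wiberg's kind, in the IAO basis and the charges are IAO charges, at B3LYP-D3(BJ)/def2-SVP. The two drawn changes stand at C8-S5 with a bond order of 0.37 at the transition state and C4-O9 with a bond order of 0.47. The remaining bonds of the cycle stand at C6-C4 with a bond order of 1.37, O9-S5 with a bond order of 1.12 and C8-C6 with a bond order of 2.41.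

Charges can be followed atom by atom along the cycle. S5 carries 0.33 e on S5 at the reactant end of the path and then 0.68 e on S5 at the transition state. O9 carries -0.50 e on O9 at the reactant end of the path and then -0.66 e on O9 at the transition state. At the carbon that gives up oxygen, the calculation has 0.10 e on C4 at the reactant end of the path and then 0.01 e on C4 at the transition state. The terminal carbon has -0.19 e on C8 at the reactant end of the path and then -0.23 e on C8 at the transition state.

How far along the path does the saddle point lie? C8-S5 has made 46% of its change in bond order, and C4-O9 has made 51% of its change in bond order. The two forming and breaking bonds have made 49% of their change in bond order on average. The path runs in one stage. The blind forecast that the transition state would be early does not hold: the saddle point is central. Oxidised sulfur needs a larger basis than def2-SVP. This step's reaction energy is better taken from ωB97M-V/def2-TZVP, which on the same geometries gives -2.1 kcal/mol. In electronic energy the step is therefore downhill, not uphill. By experiment this kind of rearrangement runs downhill, even where a calculation makes it uphill: in solution, propargylic sulfenates as a rule turn wholly into the allenyl sulfoxides.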